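`Cl[C:1]#[N+:7][O-:6].CN(C)[C:8]#[N:3]`

The ring to watch has five atoms, C1, N7, O6, C8 and N3, and it is still open at two places in the reaction as drawn: `Cl[C:1]#[N+:7][O-:6].CN(C)[C:8]#[N:3]>>CN(C)[c:8]1[o:6][n:7][c:1](Cl)[n:3]1`. One partner is a nitrile oxide, a chain of three atoms. Its carbon C1 carries a chlorine and is triple-bonded to N7, which holds a formal plus charge; N7 is joined to O6, which holds a formal minus charge. The other partner is dimethylcyanamide. Its cyano carbon C8 is triple-bonded to N3 and carries the dimethylamino group, two methyl groups on one nitrogen. Two bonds form, C1-N3 and O6-C8, and they tie the two ends of the three-atom chain to the two atoms of the cyano group. The triple bonds C1-N7 and N3-C8 each drop to a double bond. The product is an uncharged oxadiazole ring of five atoms, with chlorine on C1 and the dimethylamino group on C8.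

As drawn, this reaction is a 1,3-dipolar cycloaddition of a nitrile oxide to a nitrile; a card (a summary in numbers, counted over reactions of one class) of that class is counted over 33 such reactions that we have computed ourselves; without exception they pair a nitrile oxide with a nitrile whose cyano group stands on a saturated carbon or an aromatic ring, a cyanoformate ester, a carbamoyl cyanide, a sulfonyl cyanide, or an N,N-disubstituted cyanamide; they have 8 to 11 non-hydrogen atoms in all. Electronic energies throughout, at ωB97M-V/def2-TZVP//B3LYP-D3(BJ)/def2-SVP in the gas phase; barriers are measured from the separated molecules. The barriers on the card centre on a median of 10.7 kcal/mol and, for eight of ten, stay between 8.6 kcal/mol and 14.1 kcal/mol. How far the median of the others carries as an estimate, the members show: left out in turn and given it, they are missed by 1.8 kcal/mol on the mean; for 61% of them it lies within two kcal/mol. Estimated from the other members alone, this reaction's barrier is 10.8 kcal/mol. Calculated, this reaction's barrier is 8.5 kcal/mol. The range of eight in ten of the card's barriers has this one at its lower edge, within 0.1 kcal/mol of that end. The estimate stands 2.3 kcal/mol too high, which is larger than the 1.8 kcal/mol that the card errs by on the mean. At the saddle point, eight of ten of the card's reactions show C1-N3 at 1.97 Å to 2.09 Å; estimate 2.03 Å, calculation 1.98 Å; eight of ten of the card's reactions show O6-C8 at 2.19 Å to 2.51 Å; estimate 2.27 Å, calculation 2.52 Å.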